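First look, structures only: `C[SiH:1](C)[O:5]/[CH:2]=[CH:9]\[C:6](c1cccc(C#N)c1)=[O:4]>>C[SiH:1](C)[O:4]/[C:6](c1cccc(C#N)c1)=[CH:9]\[CH:2]=[O:5]`. The forecaster pictured the dimethylsilyl group sliding from one oxygen to the other across a conjugated carbon chain. The step drawn here, read from left to right, is a 1,5-shift of a silyl group between the two oxygens of a silyl enol ether of a 1,3-dicarbonyl compound.

Reading the left side of the drawing: Si1 carries two methyl groups and a hydrogen and is bonded to O5. O5 sits on C2, C2 is double-bonded to C9, and C9 is joined to C6. C6 carries O4 as a carbonyl oxygen, and also an aryl ring with a cyano group meta to the chain. On the right side Si1 sits on O4, C6 is double-bonded to C9, and C2 carries O5 as an aldehyde oxygen. So O4-Si1 forms and O5-Si1 breaks. Along the chain, C6-C9 rises to a double bond and C2-O5 rises to a double bond, while O4-C6 drops to a single bond and C9-C2 drops to a single bond.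

The forecaster pictured silicon bridging both oxygens in a trigonal bipyramid. It expected O5 and O4 at the apical positions, with the two methyl groups and the hydrogen in the equatorial plane. It reasoned that silicon would take five ligands comfortably, and that the cis double bond would keep the two oxygens close. It argued that the hydrogen on silicon would make silicon more accepting of the incoming oxygen, and that this should lower the barrier somewhat. The forecaster concluded that these features should ease the transfer. Both silicon-oxygen distances were expected to be stretched past a normal single bond and to stay short of dissociation. The forecaster reasoned that the cyano group would pull electron density from the ring and slightly reduce the donor character of O4, and that the forming bond should therefore be a little longer than the breaking one. The transition state itself was expected to be central.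

Now the calculation, starting with the silicon and the bond that goes. The calculation opens with O5-Si1 at 1.73 Å at the reactant end of the path, and then comes O5-Si1 at 1.92 Å at the transition state. The forecast of 1.90 Å for O5-Si1 is 0.02 Å shorter than the calculated value and counts as a hit.

Over to the other oxygen. The structure of the saddle point has O4-Si1 at 1.95 Å. The forecast of 1.98 Å for O4-Si1 is 0.03 Å longer than the calculated value and counts as a hit. Then comes O4-Si1 at 1.72 Å at the product end of the path.

Lengths are one way of looking at the saddle point, and bond orders are another. Bond orders are Wiberg bond orders in the IAO basis and charges are IAO charges, at B3LYP-D3(BJ)/def2-SVP. With that settled, what does the chain look like at that point? Here the computed structure has C6-C9 with a bond order of 1.31 at the transition state and C2-O5 with a bond order of 1.43. Beside them stand O4-C6 with a bond order of 1.40 and C9-C2 with a bond order of 1.40. Around the silicon the values are O4-Si1 with a bond order of 0.44 and O5-Si1 with a bond order of 0.45.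

And how far have the two silicon-oxygen bonds come? O4-Si1 has made 61% of its change in bond order, and O5-Si1 has made 37% of its change in bond order. The two forming and breaking bonds have made 49% of their change in bond order on average. The structure also comes with a synchronicity of 0.75 at the transition state. The blind forecast that the transition state would be central holds: the saddle point is central. The path runs in one stage.

That leaves the energies. The level is ωB97M-V/def2-TZVP//B3LYP-D3(BJ)/def2-SVP in the gas phase and the energies are given in electronic energy, unless something else is named; a barrier is counted from the reactant at its lowest located minimum. For the two ends of the step the calculation gives a reaction energy of 1.0 kcal/mol in electronic energy between the separate, relaxed molecules of the two sides at ωB97M-V/def2-TZVP//B3LYP-D3(BJ)/def2-SVP in the gas phase.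

What remains is the climb between them, taken over several functionals. Keeping the structures of the saddle point and of the minima on both sides as B3LYP-D3(BJ)/def2-SVP gave them, the barrier in electronic energy above the reactant at its lowest located minimum in the gas phase is 8.0 kcal/mol at B3LYP-D3(BJ)/def2-SVP, 7.9 kcal/mol at M06-2X/6-31G(d), 8.6 kcal/mol at ωB97X-D/def2-SVP, 9.3 kcal/mol at ωB97X-D/def2-TZVP and 8.0 kcal/mol at ωB97M-V/def2-TZVP. The blind forecast of 22.0 kcal/mol for the barrier in electronic energy above the reactant at its lowest located minimum at ωB97M-V/def2-TZVP//B3LYP-D3(BJ)/def2-SVP in the gas phase lies 14.0 kcal/mol over the calculated value.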